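A forecaster shown only the structures would see first a six-membered ring that holds sulfur and oxygen side by side between two methylene carbons. The step as drawn is `CC(C)[C:9]1=[C:8](C)[CH2:4][S@@:3](=O)[O:6][CH2:7]1>>CC(C)[C:9]([C:8](C)=[CH2:4])=[CH2:7].O=[S:3]=[O:6]`. As drawn, from left to right, this step is a retro-hetero-Diels-Alder loss of sulfur dioxide from a sultine to a diene.

Read from the drawing, S3 is joined to C4 and to O6, and O6 is joined to C7. The ring closes through C9 and C8, which share the ring double bond. C9 carries an isopropyl group and C8 carries a methyl group. The sulfur also bears a second oxygen outside the ring, and that oxygen stays on it. Two bonds break, C4-S3 and C7-O6. C4-C8 rises to a double bond, C9-C7 rises to a double bond, O6-S3 rises to a double bond, and C8-C9 drops to a single bond. The labels show where the atoms end up: C4 and C7 become the methylene ends of the diene, and S3 leaves with O6 and the second oxygen.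

The forecaster reasoned that the carbon-sulfur bond was the weaker of the two breaking bonds. It expected that bond to reach a very long distance at the transition state. The forecaster expected a smaller stretch in the carbon-oxygen bond. The forecaster judged the fragmentation to be uphill in electronic energy and the driving force to come from entropy alone. It concluded that the transition state should lie late, with both ring bonds largely severed. The forecaster argued that the methyl and isopropyl groups would stabilise the forming diene and raise the ground state slightly. It expected these two effects to keep the barrier down.

The ring enters the path with C4-S3 at 1.88 Å at the reactant end of the path, and the saddle point has C4-S3 at 2.22 Å at the transition state. The forecast of 2.55 Å for C4-S3 turned out 0.33 Å too long. On the oxygen side, the same comparison runs from C7-O6 at 1.45 Å at the reactant end of the path to C7-O6 at 2.01 Å at the transition state. The forecast of 2.15 Å for C7-O6 turned out 0.14 Å too long, which counts as a hit. The guess of a smaller stretch in the carbon-oxygen bond does not hold, however: C7-O6 has lengthened more than C4-S3.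

How much of each bond is left at the saddle point? Bond orders are Wiberg bond orders in the IAO basis and charges are IAO charges, at B3LYP-D3(BJ)/def2-SVP. The bond order of C4-S3 at the transition state, 0.45, is larger than that of C7-O6, 0.37. Around the carbon frame, the optimised structure carries a bond order of 1.33 for C4-C8 at the transition state, a bond order of 1.43 for C9-C7 and a bond order of 1.38 for C8-C9. The ring link between sulfur and oxygen shows a bond order of 1.11 for O6-S3.

The charges can be followed at the two ends of the carbon-oxygen bond. The path opens with O6 with a charge of -0.57 e at the reactant end of the path, and the saddle point has O6 with a charge of -0.70 e at the transition state. For the carbon partner, the same two points give C7 with a charge of -0.06 e at the reactant end of the path and C7 with a charge of -0.13 e at the transition state.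

The next question is how far the two breaking bonds have come. C4-S3 has made 49% of its change in bond order, and C7-O6 has made 60% of its change in bond order. The two breaking bonds have made 55% of their change in bond order on average. Along the path the bonds change in one stage. As to where the saddle point lies on the path, the blind forecast that the transition state would be late does not hold: the transition state is central.

What remains is the energy of the step. What follows is electronic energy at ωB97M-V/def2-TZVP on geometries from B3LYP-D3(BJ)/def2-SVP in the gas phase, with each barrier counted from the minimum at the reactant end of the path, wherever nothing else is named. For the overall change, the calculation gives a reaction energy of 4.5 kcal/mol at ωB97M-V/def2-TZVP//B3LYP-D3(BJ)/def2-SVP in the gas phase, in electronic energy, between the minima at the two ends of the path. The climb itself comes out as a barrier of 21.2 kcal/mol at ωB97M-V/def2-TZVP//B3LYP-D3(BJ)/def2-SVP in the gas phase, in electronic energy, above the minimum at the reactant end of the path. The blind forecast of 17.0 kcal/mol for the barrier in electronic energy above the minimum at the reactant end of the path at ωB97M-V/def2-TZVP//B3LYP-D3(BJ)/def2-SVP in the gas phase turned out 4.2 kcal/mol too low.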